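Student: How high is the barrier of this step, if one saddle point can be quoted as several different numbers?

Tutor: Start with the groups as drawn: `C1CC1[N+:3](=[CH2:5])[O-:4].C[C:2](C)=[CH:7]C(F)(F)F>>C[C:2]1(C)[O:4][N:3](C2CC2)[CH2:5][C@@H:7]1C(F)(F)F`. N3 carries a cyclopropyl group and O4, and a double bond joins it to the methylene carbon C5. In the partner, C2 bears two methyl groups and C7 bears the trifluoromethyl group and one hydrogen, with a double bond joining C2 and C7. The new bonds are C5-C7 and O4-C2, while C5-N3 and C7-C2 each drops to a single bond. The ring of the product holds five atoms: C2, O4, N3, C5 and C7.

The step drawn here, read from left to right, is a 1,3-dipolar cycloaddition of a nitrone to an alkene.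

The forecaster reasoned that a trisubstituted alkene would push the barrier up. It expected repulsion as O4 attaches to the carbon with two methyl groups. It thought the trifluoromethyl group should help the electronic match somewhat, but it also expected that group to add cost beside the forming carbon-carbon bond. The forecaster argued that the unsubstituted methylene end would keep the barrier from being very high.

Let us fix the terms: here the level is ωB97M-V/def2-TZVP//B3LYP-D3(BJ)/def2-SVP in the gas phase, energies are told in electronic energy and a barrier is measured from the separated molecules, save where something else is named. This step's numbers are for its exo transition state, which lies above the endo one. The calculation gives a 12.7 kcal/mol barrier at ωB97M-V/def2-TZVP//B3LYP-D3(BJ)/def2-SVP in the gas phase, in electronic energy, above the separated molecules.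

The blind forecast of 16.0 kcal/mol for the barrier in electronic energy above the separated molecules at ωB97M-V/def2-TZVP//B3LYP-D3(BJ)/def2-SVP in the gas phase proved 3.3 kcal/mol too high.

Now we move from the bare electronic energy through the other kinds. The zero-point correction leads to a 14.1 kcal/mol barrier at ωB97M-V/def2-TZVP//B3LYP-D3(BJ)/def2-SVP in the gas phase, in electronic energy with zero-point energy, above the separated molecules.

The enthalpy of activation is the heat content of the saddle point minus that of the separated molecules, with vibrational and thermal energy counted alongside the electronic energy. That quantity appears as a 13.5 kcal/mol barrier at ωB97M-V/def2-TZVP//B3LYP-D3(BJ)/def2-SVP in the gas phase, in enthalpy, above the separated molecules.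

The next kind brings a 27.9 kcal/mol barrier at ωB97M-V/def2-TZVP//B3LYP-D3(BJ)/def2-SVP in the gas phase, in free energy (harmonic, 1 atm), above the separated molecules. A different standard state brings a 26.0 kcal/mol barrier at ωB97M-V/def2-TZVP//B3LYP-D3(BJ)/def2-SVP in the gas phase, in free energy (harmonic, 1 M), above the separated molecules. Treating the low modes differently yields a 28.3 kcal/mol barrier at ωB97M-V/def2-TZVP//B3LYP-D3(BJ)/def2-SVP in the gas phase, in free energy (low modes after Grimme, 1 atm), above the separated molecules. The last variant yields a 26.4 kcal/mol barrier at ωB97M-V/def2-TZVP//B3LYP-D3(BJ)/def2-SVP in the gas phase, in free energy (low modes after Grimme, 1 M), above the separated molecules.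

Now keep the structures and turn to the method. Level after level on the same structures (the saddle point and the minima on both sides, from B3LYP-D3(BJ)/def2-SVP), the barrier in electronic energy above the separated molecules in the gas phase reads 7.3 kcal/mol at B3LYP-D3(BJ)/def2-SVP, 11.8 kcal/mol at PBE0-D3(BJ)/def2-TZVP, 9.3 kcal/mol at ωB97X-D/def2-SVP, 14.8 kcal/mol at ωB97X-D/def2-TZVP and 12.7 kcal/mol at ωB97M-V/def2-TZVP.

Each shift below starts from the level of the geometry. First, going from B3LYP-D3(BJ)/def2-SVP to ωB97X-D/def2-SVP//B3LYP-D3(BJ)/def2-SVP, in electronic energy in the gas phase, raises the barrier, counted from the separated molecules, by 2.0 kcal/mol. Next, going from B3LYP-D3(BJ)/def2-SVP to ωB97X-D/def2-TZVP//B3LYP-D3(BJ)/def2-SVP, in electronic energy in the gas phase, raises the barrier, counted from the separated molecules, by 7.5 kcal/mol. Finally, going from B3LYP-D3(BJ)/def2-SVP to PBE0-D3(BJ)/def2-TZVP//B3LYP-D3(BJ)/def2-SVP, in electronic energy in the gas phase, raises the barrier, counted from the separated molecules, by 4.5 kcal/mol.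

Where does the step lead? Before the numbers, consider the last piece of reasoning. The forecaster reasoned that two pi bonds would give way to two sigma bonds and that the reaction should clearly release energy. It expected the quaternary carbon next to the ring oxygen and the neighbouring trifluoromethyl group to eat into that gain.

The path ends with a -28.1 kcal/mol reaction energy at ωB97M-V/def2-TZVP//B3LYP-D3(BJ)/def2-SVP in the gas phase, in electronic energy, between the minima at the two ends of the path. The geometry's own method gives a -22.0 kcal/mol reaction energy at B3LYP-D3(BJ)/def2-SVP in the gas phase, in electronic energy, between the minima at the two ends of the path. The two sides also show a -36.8 kcal/mol reaction energy at ωB97M-V/def2-TZVP//B3LYP-D3(BJ)/def2-SVP in the gas phase, in electronic energy, between the separate, relaxed molecules of the two sides.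

The blind forecast of -22.0 kcal/mol for the reaction energy in electronic energy between the separate, relaxed molecules of the two sides at ωB97M-V/def2-TZVP//B3LYP-D3(BJ)/def2-SVP in the gas phase proved 14.8 kcal/mol too high.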